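Answer. The drawn structure is `n1(c(nc2cnccc21)C)CC1C[CH2:5][N:2]([C:3](=[O:1])/[CH:6]=C(/c2ccccc2)CC)[CH2:4]C1`. Start at the ethyl group: it sits on an alkene carbon that also carries a phenyl ring. The other alkene carbon, C6, bears one hydrogen and is bonded to the carbonyl carbon C3. C3 is doubly bonded to O1 and singly bonded to N2, the nitrogen of a piperidine ring. From the far carbon of that ring, a methylene group leads to a fused imidazole and pyridine pair carrying a methyl group. The moving part is C3-N2. The step is a rotation about the carbon-nitrogen bond in a tertiary amide. Its nitrogen carries two ring methylene groups, C4 and C5. Both geometries and energies stem from a neural network potential named OrbMol v2.

The forecaster began from the nitrogen lone pair feeding into the carbonyl and reasoned that turning the bond would break this overlap, leaving the barrier mostly the cost of lost resonance. At the saddle point, the forecaster thought, N2 would pyramidalise and the bond would stretch toward a single bond. C4 and C5 looked like two methylene groups in a ring disturbed only by a remote side chain, so the swap was judged to leave the end almost level with the start, apart from faint long-range contacts with the phenyl-bearing alkene. The barrier was placed somewhat below that of a simple saturated amide, since the alkene at C6 competed for the acceptor character of the carbonyl and weakened nitrogen donation in the starting form. Crowding between the ring methylenes and the vinyl hydrogen on C6 was thought to destabilise the planar form a little, and the twisted saddle to relieve it. With the gas phase offering nothing to stabilise the polar starting form, the forecaster took the barrier down a little further.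

Energies are gas-phase electronic energy, measured from the first minimum. The computation returns a saddle point 13.2 kcal/mol above the start. The path was traced from a single initial conformer. The guess for the barrier, 14.0 kcal/mol, turned out 0.8 kcal/mol too high. Where does the end lie? Counted from the start, the final form is 1.1 kcal/mol higher. A return barrier of 12.1 kcal/mol completes the profile. The guess for end minus start, 0.1 kcal/mol, came out 1.0 kcal/mol too low. The potential was built to copy ωB97M-V/def2-TZVPD.

What happens to the two ring carbons beside N2? The side of O1 is held by C4 before the turn and by C5 after the turn. The drawing makes C4 and C5 equivalent: the two ends differ only in how the rest is folded. The dihedral angle O1-C3-N2-C5 reads 60° in the transition structure, against about 165° before the turn and about 0° after the turn. At the saddle point both groups on N2 lean toward O1, one on each face of the carbonyl plane.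

How far does the bond stretch? C3-N2 moves from 1.37 Å before the turn to 1.45 Å at the saddle point and to 1.37 Å after the turn. For the axis at the saddle point the guess, 1.45 Å, equals what was computed. What happens at N2? The angle sum at N2 reads about 330° in the transition state, against 358° before the turn and 359° after the turn. C3-C6 goes from 1.49 Å before the turn to 1.47 Å in the transition structure and to 1.49 Å after the turn. C6-C3 turns as well on the way. Only one of the two ways over the top was calculated.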